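Question: for the addition of `CC(=O)[CH:9]=[N+:1]=[N-:3]` to `[CH2:5]=[CH:6]C(N)=O`, how high is the barrier at the level of the geometries, and what do the other levels give on those same geometries?

At the saddle point the reacting atoms C9, N1, N3, C6 and C5 form a ring of five atoms. The labelled reaction is `CC(=O)[CH:9]=[N+:1]=[N-:3].NC(=O)[CH:6]=[CH2:5]>>CC(=O)[C@@H:9]1[N:1]=[N:3][C@H:6](C(N)=O)[CH2:5]1`. In `CC(=O)[CH:9]=[N+:1]=[N-:3]` the carbon C9 carries the acetyl group and is joined to N1, which bears the formal positive charge; N3, at the end of the chain, bears the formal negative charge. In `NC(=O)[CH:6]=[CH2:5]` the methylene carbon C5 is doubly bonded to C6, and C6 carries the amide group. Two bonds form: C9-C5 forms between the two carbon ends, and N3-C6 forms between the terminal nitrogen and the substituted alkene carbon. C9-N1 drops to a single bond, and C5-C6 drops to a single bond. The product `CC(=O)[C@H]1C[C@@H](C(N)=O)N=N1` has no formal charges, and the acetyl and amide groups sit on the two ring carbons next to the nitrogen atoms.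

How high is the climb to this saddle point? Which energy does the ring closure set free? How does each number differ at the other levels? A convention is needed before any energy: what follows is electronic energy at B3LYP-D3(BJ)/def2-SVP in the gas phase wherever nothing else is named, with each barrier counted from the separated molecules. The saddle point and the minima on both sides were optimised at this level, and every other level is a single point on those geometries.

The optimised structures lead to a barrier in electronic energy above the separated molecules at B3LYP-D3(BJ)/def2-SVP in the gas phase that comes to 6.9 kcal/mol. For the whole step the calculation finds a reaction energy of -28.7 kcal/mol in electronic energy between the separate, relaxed molecules of the two sides at B3LYP-D3(BJ)/def2-SVP in the gas phase.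

Now the same functional name with the other basis set. Here the result is a barrier in electronic energy above the separated molecules at B3LYP-D3(BJ)/def2-TZVP//B3LYP-D3(BJ)/def2-SVP in the gas phase that comes to 10.6 kcal/mol. As for the shift, set against B3LYP-D3(BJ)/def2-SVP, B3LYP-D3(BJ)/def2-TZVP//B3LYP-D3(BJ)/def2-SVP raises the barrier, counted from the separated molecules, by 3.8 kcal/mol, both in electronic energy in the gas phase. The step as a whole has a reaction energy of -22.7 kcal/mol in electronic energy between the separate, relaxed molecules of the two sides at B3LYP-D3(BJ)/def2-TZVP//B3LYP-D3(BJ)/def2-SVP in the gas phase.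

Next in the list of names, on the same geometries, stands a barrier in electronic energy above the separated molecules at PBE0-D3(BJ)/def2-TZVP//B3LYP-D3(BJ)/def2-SVP in the gas phase that comes to 8.8 kcal/mol. Set against B3LYP-D3(BJ)/def2-SVP, PBE0-D3(BJ)/def2-TZVP//B3LYP-D3(BJ)/def2-SVP raises the barrier, counted from the separated molecules, by 1.9 kcal/mol, both in electronic energy in the gas phase.

Then comes a barrier in electronic energy above the separated molecules at M06-2X/6-311+G(d,p)//B3LYP-D3(BJ)/def2-SVP in the gas phase that comes to 10.2 kcal/mol. Set against B3LYP-D3(BJ)/def2-SVP, M06-2X/6-311+G(d,p)//B3LYP-D3(BJ)/def2-SVP raises the barrier, counted from the separated molecules, by 3.4 kcal/mol, both in electronic energy in the gas phase.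

Two names remain. For the one, set against B3LYP-D3(BJ)/def2-SVP, ωB97X-D/def2-SVP//B3LYP-D3(BJ)/def2-SVP raises the barrier, counted from the separated molecules, by 2.7 kcal/mol, both in electronic energy in the gas phase. For the other, set against B3LYP-D3(BJ)/def2-SVP, ωB97M-V/def2-TZVP//B3LYP-D3(BJ)/def2-SVP raises the barrier, counted from the separated molecules, by 4.5 kcal/mol, both in electronic energy in the gas phase. Outside that comparison, ωB97M-V/def2-TZVP, which benchmarks usually find more accurate, gives this step a barrier of 11.3 kcal/mol and a reaction energy of -33.5 kcal/mol on the same geometries.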